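Take the bonds that have to be made and broken in this step: `C[Si](C)(C)[c:7]1[cH:2][cH:1]o[cH:8]1.FC(F)[CH:4]=[O:5]>>C[Si](C)(C)[C:7]1=[CH:2][C@H:1]2O[C@@H:8]1[C@H:4](C(F)F)[O:5]2`. Which ones form? C8-C4 and C1-O5, two new bonds, and no pair of atoms comes apart. Now read the rest of the drawing. C4-O5 drops to a single bond, C8-C7 and C2-C1 each drop to a single bond, and C7-C2 rises to a double bond. Where are the substituents? The trimethylsilyl group stands on C7 of the five-membered ring, and the difluoromethyl group stands on C4.

As drawn, from left to right, this step is a hetero-Diels-Alder reaction of a diene with a heterodienophile. At the saddle point the reacting atoms form a ring of six atoms, and the shape is exo. You have that saddle point and the minima on both sides as optimised at B3LYP-D3(BJ)/def2-SVP. Every other level you meet today is a single point on those structures. What is open, then? How high is the barrier, and what does each level give for these same structures?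

Unless something else is named, barriers are counted from the separated molecules and given in electronic energy, in the gas phase, at B3LYP-D3(BJ)/def2-SVP. The optimisation's own level comes to a 13.8 kcal/mol barrier at B3LYP-D3(BJ)/def2-SVP in the gas phase, in electronic energy, above the separated molecules. Now keep the functional and change the basis set. The same structures carry a 12.6 kcal/mol barrier at B3LYP-D3(BJ)/6-31G(d)//B3LYP-D3(BJ)/def2-SVP in the gas phase, in electronic energy, above the separated molecules. The next basis set brings an 18.1 kcal/mol barrier at B3LYP-D3(BJ)/def2-TZVP//B3LYP-D3(BJ)/def2-SVP in the gas phase, in electronic energy, above the separated molecules. And with another functional? You get a 13.8 kcal/mol barrier at M06-2X/6-31G(d)//B3LYP-D3(BJ)/def2-SVP in the gas phase, in electronic energy, above the separated molecules. The remaining one stands at a 10.1 kcal/mol barrier at PBE0-D3(BJ)/def2-SVP//B3LYP-D3(BJ)/def2-SVP in the gas phase, in electronic energy, above the separated molecules.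

What about the far end of the path, the product? The calculation gives a -3.2 kcal/mol reaction energy at B3LYP-D3(BJ)/def2-SVP in the gas phase, in electronic energy, between the separate, relaxed molecules of the two sides. Take the levels in the same order, and you meet a -5.3 kcal/mol reaction energy at B3LYP-D3(BJ)/6-31G(d)//B3LYP-D3(BJ)/def2-SVP in the gas phase, in electronic energy, between the separate, relaxed molecules of the two sides. Next comes a 1.8 kcal/mol reaction energy at B3LYP-D3(BJ)/def2-TZVP//B3LYP-D3(BJ)/def2-SVP in the gas phase, in electronic energy, between the separate, relaxed molecules of the two sides. After it stands a -10.4 kcal/mol reaction energy at M06-2X/6-31G(d)//B3LYP-D3(BJ)/def2-SVP in the gas phase, in electronic energy, between the separate, relaxed molecules of the two sides. The series closes with a -11.1 kcal/mol reaction energy at PBE0-D3(BJ)/def2-SVP//B3LYP-D3(BJ)/def2-SVP in the gas phase, in electronic energy, between the separate, relaxed molecules of the two sides.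

Back to the barrier: how far does each single point lie from the optimisation's own level? Start with the basis sets: set against B3LYP-D3(BJ)/def2-SVP, B3LYP-D3(BJ)/6-31G(d)//B3LYP-D3(BJ)/def2-SVP lowers the barrier, counted from the separated molecules, by 1.2 kcal/mol; both barriers are in electronic energy in the gas phase. Then set against B3LYP-D3(BJ)/def2-SVP, B3LYP-D3(BJ)/def2-TZVP//B3LYP-D3(BJ)/def2-SVP raises the barrier, counted from the separated molecules, by 4.3 kcal/mol; both barriers are in electronic energy in the gas phase. Now the other functionals: set against B3LYP-D3(BJ)/def2-SVP, M06-2X/6-31G(d)//B3LYP-D3(BJ)/def2-SVP moves the barrier, counted from the separated molecules, by 0.0 kcal/mol: the two values count as about the same; both barriers are in electronic energy in the gas phase. Finally, set against B3LYP-D3(BJ)/def2-SVP, PBE0-D3(BJ)/def2-SVP//B3LYP-D3(BJ)/def2-SVP lowers the barrier, counted from the separated molecules, by 3.7 kcal/mol; both barriers are in electronic energy in the gas phase. Outside that comparison, ωB97M-V/def2-TZVP, which benchmarks usually find more accurate, gives this step a barrier of 16.7 kcal/mol and a reaction energy of -6.5 kcal/mol on the same geometries. In electronic energy the step is therefore downhill, not uphill.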